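`CO[C:6]1=[C:3](Cl)[C:10](=[O:8])[C:2](=[O:7])[O:4]1>>CO[C:6]([C:3](Cl)=[C:10]=[O:8])=[O:4].[C-:2]#[O+:7]`

`CC(=O)c1ccc([C:6]2=[C:3](Cl)[C:10](=[O:8])[C:2](=[O:7])[O:4]2)cc1>>CC(=O)c1ccc([C:6]([C:3](Cl)=[C:10]=[O:8])=[O:4])cc1.[C-:2]#[O+:7]`

The two reactions shown share their class: either one, taken from left to right as drawn, is a loss of carbon monoxide from a furan-2,3-dione to an alpha-oxoketene.

On its left-hand side, the methoxy member and the 4-acetylphenyl member alike hold a five-membered ring of one oxygen atom and four carbon atoms. In that ring, O4 is bonded to C2 and C6, C6 is double-bonded to C3, C3 carries the chlorine, and C10 and C2 are neighbouring carbonyl carbons bearing O8 and O7. The right-hand side of each member holds two separate molecules: carbon monoxide, made of C2 and O7, and an open chain in which C6 carries O4 as a carbonyl oxygen and is joined to C3, while C3 keeps the chlorine and is joined to the ketene unit of C10 and O8. Two bonds break in both members: O4-C2 and C2-C10. No pair of atoms unconnected on the left-hand side is bonded on the right-hand side. O4-C6 and C10-C3 each rise to a double bond. C3-C6 drops to a single bond. C2-O7 rises to a triple bond. The one group that is changed stands on C6. In the methoxy member it is a methoxy group, bonded to C6 through its oxygen. In the 4-acetylphenyl member it is a phenyl ring, bonded to C6 through a ring carbon, with an acetyl group at the para position. On both sides of each reaction the group stands on C6, an atom whose bonds change, and the acetyl group lies further off.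

A reaction energy is, for both members, the difference between the separate, relaxed molecules of the two sides, left-hand side subtracted from right-hand side; reaction energies are ranked with their signs, the more negative being the lower, and not ranked at 1.0 kcal/mol or less apart; structures are not part of the comparison: reactants and products are those optimised at B3LYP-D3(BJ)/def2-SVP for both levels; only the level changes; the reaction energies stay electronic and in the gas phase. At M06-2X/def2-TZVP the reaction energy of the methoxy member is 6.7 kcal/mol and that of the 4-acetylphenyl member 21.5 kcal/mol, so that the methoxy member lies 14.8 kcal/mol lower. At ωB97M-V/def2-TZVP, 6.2 kcal/mol is computed as the reaction energy of the methoxy member, 20.1 kcal/mol as that of the 4-acetylphenyl member; the methoxy member's reaction energy is the lower of the two, by 13.9 kcal/mol. The difference, the 4-acetylphenyl member's reaction energy less the methoxy member's, is itself a reaction energy: that of a formal exchange, the 4-acetylphenyl member's reaction run forwards and the methoxy member's run backwards. From M06-2X/def2-TZVP to ωB97M-V/def2-TZVP, -0.5 kcal/mol is the shift of the methoxy member's reaction energy and -1.4 kcal/mol that of the 4-acetylphenyl member's: the difference goes from +14.8 kcal/mol to +13.9 kcal/mol, a change of 0.9 kcal/mol. In this class, where 345 pairs of 238 reactions are counted, this change of level shifts a reaction energy by 0.6 kcal/mol and the difference within a pair by 0.2 kcal/mol, median sizes; in eight pairs out of ten the difference changes by at most 0.7 kcal/mol; a lower member is named at M06-2X/def2-TZVP in 197 pairs; at ωB97M-V/def2-TZVP that member stays lower in 184, gives way in none, and the call is too close in 13; this pair was itself counted. If a further pair from the class is to be judged, take the difference at ωB97M-V/def2-TZVP to be its value at M06-2X/def2-TZVP: within 0.7 kcal/mol of that value eight times out of ten; in 184 of the 197 ranked pairs the lower member stays the same; one reaction energy alone shifts by 0.6 kcal/mol in the median, at least double the 0.2 kcal/mol of a difference; the 0.7 kcal/mol reflects how the differences scatter, not how accurate either level is. Held against that rule, this pair's difference changes by 0.9 kcal/mol, outside the rule's 0.7 kcal/mol; and the methoxy member keeps the lower reaction energy from M06-2X/def2-TZVP to ωB97M-V/def2-TZVP.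

How often such an estimate holds was counted on some computed cases of the class; for further cases it may hold less often.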